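Take the drawing and nothing more: `o1c(C)n[c:2]2c1c(C[C@@]1([C@H](CC[C@]3([C@H]1CCC=C3C)C)C)C)c[c:8]([cH:1]2)[O:7][CH2:4][CH:3]=[CH2:9]>>C1(C[C@]2([C@@H]3CCC=C([C@@]3(C)CC[C@@H]2C)C)C)=C[C:8]([C@@H:1]([CH2:9][CH:3]=[CH2:4])[c:2]2nc(C)oc12)=[O:7]`. On the ring, C8 carries O7, and O7 carries a three-carbon chain: the methylene C4, then C3, joined by a double bond to the terminal methylene C9. Next to C8 stands C1, which bears a hydrogen; beyond C1 stands C2, which carries the nitrogen of the fused ring. On the other side of C8, a ring carbon with a hydrogen separates it from the ring carbon that holds a methylene link to the bicyclic hydrocarbon unit.

What has to change? In the product C1 holds C9 as well as its hydrogen, and O7 has lost C4. So C9-C1 forms and C4-O7 breaks. O7-C8 becomes a double bond, C3-C4 becomes double, and C9-C3 turns into a single bond. C8-C1 and C2-C1 each drop to a single bond in the drawn product. The drawing shows the Claisen rearrangement of an allyl aryl ether.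

The drawing leaves the rest open. How long are the two reacting bonds at the transition state, and what counts as a reference for them? For scale, the computation shows C4-O7 at 1.44 Å at the reactant end, and C9-C1 measuring 1.55 Å at the end of the path. The optimised saddle point has 2.15 Å for C9-C1 and 2.01 Å for C4-O7 in the transition state.

What of the bonding itself? Here GFN2-xTB yielded the Wiberg bond orders. The two reacting bonds show a C9-C1 bond order of 0.36 in the transition structure and a C4-O7 bond order of 0.36. Does the change reach the neighbouring bonds? The chain shows a C3-C4 bond order of 1.46 and a C9-C3 bond order of 1.46. The ring shows an O7-C8 bond order of 1.40, a C8-C1 bond order of 1.21 and a C2-C1 bond order of 1.20.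

Only now comes the energy. Both energies and geometries were produced by the neural network potential OrbMol v2. For what comes next, gas-phase electronic energy is meant, measured from the path's first minimum, where nothing else is named. How high is the saddle point? The calculation finds a 34.6 kcal/mol barrier. And where does the step come out? This step carries a reaction energy that comes to 2.7 kcal/mol from the first minimum to the last. The path was traced from a single initial conformer. The potential was fitted to ωB97M-V in def2-TZVPD. To match DFT on steps of this kind, the energy of the saddle point was lowered by three tenths of a kcal/mol.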